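Which bonds have to be made, and which have to give way, in `O=[C:4]=[C:8](Cl)Cl.CC[C:5]#[C:3]C(F)(F)F>>CC[C:5]1=[C:3](C(F)(F)F)[C:8](Cl)(Cl)[C:4]1=O`? C8-C3 and C4-C5 are the two new bonds. On the left, C8 and C4 are the two carbons of the ketene, with two chlorines on C8 and the oxygen on C4. C3 carries the trifluoromethyl group, C5 carries the ethyl group, and a triple bond joins these two atoms. No drawn bond breaks outright. C8-C4 drops to a single bond, and C5-C3 is drawn double on the right, inside the four-membered ring of C5, C3, C8 and C4. The step drawn here, read from left to right, is a [2+2] cycloaddition of a ketene with an alkyne to a cyclobutenone.

What is a barrier for this step worth, and what has to be known before anyone quotes one? The saddle point and the minima on both sides were optimised at B3LYP-D3(BJ)/def2-SVP in gas phase. Every other level below is a single point on those structures. How far does each of them shift the barrier, and in which direction? And what is the barrier at each level? Unless the sentence names something else, read every energy as electronic energy at B3LYP-D3(BJ)/def2-SVP in the gas phase and every barrier as measured from the complex of the two partners.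

What does the first of the other levels do? Set against B3LYP-D3(BJ)/def2-SVP, B3LYP/6-31G(d)//B3LYP-D3(BJ)/def2-SVP moves the barrier, counted from the complex of the two partners, by 0.5 kcal/mol: the two values count as about the same; both barriers are in electronic energy in the gas phase.

The next level to test keeps the basis set of the level that found the structures. Set against B3LYP-D3(BJ)/def2-SVP, PBE0-D3(BJ)/def2-SVP//B3LYP-D3(BJ)/def2-SVP lowers the barrier, counted from the complex of the two partners, by 3.4 kcal/mol; both barriers are in electronic energy in the gas phase.

Two levels then share one functional and differ in basis set. What does the former do? Set against B3LYP-D3(BJ)/def2-SVP, M06-2X/6-311+G(d,p)//B3LYP-D3(BJ)/def2-SVP raises the barrier, counted from the complex of the two partners, by 5.2 kcal/mol; both barriers are in electronic energy in the gas phase. And the latter? Set against B3LYP-D3(BJ)/def2-SVP, M06-2X/def2-TZVP//B3LYP-D3(BJ)/def2-SVP raises the barrier, counted from the complex of the two partners, by 5.9 kcal/mol; both barriers are in electronic energy in the gas phase.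

That leaves a new functional on a basis set already met. Set against B3LYP-D3(BJ)/def2-SVP, ωB97X-D/6-311+G(d,p)//B3LYP-D3(BJ)/def2-SVP raises the barrier, counted from the complex of the two partners, by 4.0 kcal/mol; both barriers are in electronic energy in the gas phase.

A shift still leaves open the value itself, so what are the barriers, taken in the same order? The calculation starts from a 21.0 kcal/mol barrier above the complex of the two partners, in electronic energy at B3LYP-D3(BJ)/def2-SVP in the gas phase. Next comes a 21.5 kcal/mol barrier above the complex of the two partners, in electronic energy at B3LYP/6-31G(d)//B3LYP-D3(BJ)/def2-SVP in the gas phase. Then stands a 17.6 kcal/mol barrier above the complex of the two partners, in electronic energy at PBE0-D3(BJ)/def2-SVP//B3LYP-D3(BJ)/def2-SVP in the gas phase. The pair that shares a functional has, on its one side, a 26.2 kcal/mol barrier above the complex of the two partners, in electronic energy at M06-2X/6-311+G(d,p)//B3LYP-D3(BJ)/def2-SVP in the gas phase. On its other side the computed value is a 26.9 kcal/mol barrier above the complex of the two partners, in electronic energy at M06-2X/def2-TZVP//B3LYP-D3(BJ)/def2-SVP in the gas phase. The list closes with a 25.0 kcal/mol barrier above the complex of the two partners, in electronic energy at ωB97X-D/6-311+G(d,p)//B3LYP-D3(BJ)/def2-SVP in the gas phase.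

One question remains: what separates the two ends of the path, level by level? The level that found the structures has a -52.0 kcal/mol reaction energy between the minima at the two ends of the path, in electronic energy at B3LYP-D3(BJ)/def2-SVP in the gas phase. Next comes a -51.3 kcal/mol reaction energy between the minima at the two ends of the path, in electronic energy at B3LYP/6-31G(d)//B3LYP-D3(BJ)/def2-SVP in the gas phase. Then stands a -61.4 kcal/mol reaction energy between the minima at the two ends of the path, in electronic energy at PBE0-D3(BJ)/def2-SVP//B3LYP-D3(BJ)/def2-SVP in the gas phase. The pair that shares a functional has, on its one side, a -50.0 kcal/mol reaction energy between the minima at the two ends of the path, in electronic energy at M06-2X/6-311+G(d,p)//B3LYP-D3(BJ)/def2-SVP in the gas phase. On its other side the calculation finds a -47.0 kcal/mol reaction energy between the minima at the two ends of the path, in electronic energy at M06-2X/def2-TZVP//B3LYP-D3(BJ)/def2-SVP in the gas phase. The list closes with a -54.2 kcal/mol reaction energy between the minima at the two ends of the path, in electronic energy at ωB97X-D/6-311+G(d,p)//B3LYP-D3(BJ)/def2-SVP in the gas phase.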